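I begin with what the forecaster could see. It saw no number of the calculation. It saw the structures, the bonds that change, the level and the medium. I start from the same drawing. The step as drawn is `[CH3:6][OH:8].CC(C)CC/[CH:4]=[N:7]/C>>[CH2:6]=[O:8].CC(C)CC[CH2:4][NH:7]C`.

As drawn, from left to right, this step is an uncatalysed transfer of two hydrogens from an alcohol to an imine.

Partner A is `[CH3:6][OH:8]`, which bears O8, C6, H8 and H6, and partner B is `C/[N:7]=[CH:4]/CCC(C)C`, which bears C4 and N7.

I read the drawing before anything else. H6 sits on C6 and H8 sits on O8. On the product side the former H6 stands on C4 and the former H8 stands on N7. Two bonds break, H6-C6 and O8-H8. Two bonds form, H6-C4 and H8-N7. C6-O8 rises to a double bond. C4-N7 drops to a single bond. That much is certain.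

Now the forecaster's reasoning, one step at a time. The forecaster reasoned that nothing in the structures activated the process. The forecaster thought the step would be somewhat uphill because the carbonyl product was the least stabilized one. It reasoned that no acid or base was there to shuttle the proton and that no metal was there to polarize the other transfer. The forecaster expected two hydrogens to move at once with a lot of charge separation building transiently. The forecaster inferred a barrier from these points.

Then the geometry. It reasoned that the proton transfer between O8 and N7 would be the easier part. It expected that transfer to run ahead of the hydride transfer and expected it to stop short of completion. The forecaster reasoned that O8 would become strongly acidic only once the hydride had started to leave C6. It pictured H8 between the two heteroatoms and it guessed a length for each of the two bonds. The forecaster expected the hydride part to be comparably advanced. It concluded that the transition state should sit near the middle of the path.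

Now the calculation. How high is the step? Energies are given in electronic energy at ωB97M-V/def2-TZVP//B3LYP-D3(BJ)/def2-SVP in the gas phase, unless something else is named, and a barrier is counted from the complex of the two partners. I begin with what each partner pays for its shape. The electronic distortion energy of partner B at B3LYP-D3(BJ)/def2-SVP in the gas phase, 10.6 kcal/mol, is smaller than that of partner A, 66.0 kcal/mol. Against that stands an electronic interaction energy of -57.6 kcal/mol between the two distorted partners at the transition state at B3LYP-D3(BJ)/def2-SVP in the gas phase. The 66.0 kcal/mol of electronic energy to distort partner A, the 10.6 kcal/mol of electronic energy to distort partner B and the electronic interaction energy of -57.6 kcal/mol between them add up to the barrier of 19.0 kcal/mol in electronic energy above the separated molecules at B3LYP-D3(BJ)/def2-SVP in the gas phase. The calculation then arrives at a 38.6 kcal/mol barrier in electronic energy above the complex of the two partners at ωB97M-V/def2-TZVP//B3LYP-D3(BJ)/def2-SVP in the gas phase. The blind forecast of 40.0 kcal/mol for the barrier in electronic energy above the complex of the two partners at ωB97M-V/def2-TZVP//B3LYP-D3(BJ)/def2-SVP in the gas phase was 1.4 kcal/mol too high, which counts as a hit. For the step as a whole I note a reaction energy of 7.2 kcal/mol in electronic energy between the minima at the two ends of the path at ωB97M-V/def2-TZVP//B3LYP-D3(BJ)/def2-SVP in the gas phase.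

Next, the geometry. The path has a single stage, and the saddle point carries a single imaginary frequency of 1004i cm-1. I follow H8 from O8 to N7. The path opens with O8-H8 at 0.98 Å at the reactant end of the path. The saddle point has O8-H8 at 1.40 Å at the transition state, and the forecast of 1.20 Å for O8-H8 was 0.20 Å too short. On the nitrogen side, the optimised structure places H8-N7 at 1.13 Å. The forecast of 1.35 Å for H8-N7 was 0.22 Å too long. The other hydrogen, H6, travels from C6 to C4. Its two bonds stand at H6-C6 at 1.28 Å and H6-C4 at 1.53 Å.

I turn to the frontier orbitals. The gap from the HOMO of partner A to the LUMO of partner B at B3LYP-D3(BJ)/def2-SVP, 7.3 eV, is smaller than the gap from the HOMO of partner B to the LUMO of partner A at B3LYP-D3(BJ)/def2-SVP, 8.1 eV. Now electrons and bonds. By bond order is meant the Wiberg bond order in the IAO basis, by charge the IAO charge, at B3LYP-D3(BJ)/def2-SVP. Partner B has given up 0.05 e of charge at the transition state, and partner A has taken up 0.05 e of charge at the transition state. I compare the two bonds that break. The bond order of O8-H8 at the transition state, 0.27, is smaller than that of H6-C6, 0.60. I compare the two bonds that form. The bond order of H8-N7 at the transition state, 0.62, is larger than that of H6-C4, 0.32.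

How far has each bond come? On the heteroatom side, O8-H8 has made 67% of its change in bond order at the transition state, and H8-N7 has made 66% of its change in bond order. On the carbon side, H6-C6 has made 37% of its change in bond order, and H6-C4 has made 35% of its change in bond order. The hydride part thus lags further behind the proton transfer than the forecaster expected. The four forming and breaking bonds have made 51% of their change in bond order on average. I ask what kind of transition state this is. The blind forecast that the transition state would be central holds: this is a central transition state.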